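The two reactions as drawn are, for the hydrogen member, `[CH:7]#[N+:2][O-:1].COC(=O)[C:5](C(F)(F)F)=[O:9]>>COC(=O)[C@:5]1(C(F)(F)F)[O:1][N:2]=[CH:7][O:9]1`, and for the bromo member, `Br[C:7]#[N+:2][O-:1].COC(=O)[C:5](C(F)(F)F)=[O:9]>>COC(=O)[C@:5]1(C(F)(F)F)[O:1][N:2]=[C:7](Br)[O:9]1`.

Read from left to right, both reactions drawn here are of one class: each is a 1,3-dipolar cycloaddition of a nitrile oxide to a carbonyl group.

Both members share one carbonyl partner, `COC(=O)[C:5](=[O:9])C(F)(F)F`, the methyl ester of trifluoropyruvic acid. Its ketone carbonyl, C5 double-bonded to O9, stands between a trifluoromethyl group and the methyl ester group, and both groups stay on C5 throughout. The other partner is a nitrile oxide: a chain of C7, N2 and O1, with a triple bond between C7 and N2, a positive formal charge on N2 and a negative formal charge on O1. In the hydrogen member it is `[CH:7]#[N+:2][O-:1]`, and in the bromo member it is `[O-:1][N+:2]#[C:7]Br`. Two bonds form in both members: C7-O9 joins the nitrile oxide carbon to the carbonyl oxygen, and O1-C5 joins the nitrile oxide oxygen to the carbonyl carbon. No bond breaks as drawn. O9-C5 drops to a single bond, and C7-N2 is drawn double in the product. The one group that differs stands directly on C7, an atom that gains a bond: a hydrogen atom in the hydrogen member, a bromine atom in the bromo member. Each product is a neutral five-membered ring of C5, O1, N2, C7 and O9.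

All barriers here come from one level, B3LYP-D3(BJ)/def2-SVP, in the gas phase; gaps of 1.0 kcal/mol or less are left uncalled; either member's barrier starts from the separated molecules; one set of geometries, from B3LYP-D3(BJ)/def2-SVP, serves both kinds of energy, and the harmonic frequencies come from there too; a zero-point-corrected energy holds the electronic energy and the zero-point energy of the harmonic vibrations.

For the hydrogen member the barrier in electronic energy is 6.3 kcal/mol, for the bromo member it is 2.5 kcal/mol; the bromo member's is the lower by 3.8 kcal/mol.

In the zero-point-corrected energy one finds a barrier of 7.7 kcal/mol for the hydrogen member and of 3.1 kcal/mol for the bromo member: the two lie 4.6 kcal/mol apart, and the bromo member has the lower barrier.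

With the change of the kind of energy the hydrogen member's barrier moves by +1.4 kcal/mol and the bromo member's by +0.6 kcal/mol; the gap between the two, counted as the bromo member's barrier less the hydrogen member's, changes from -3.8 kcal/mol to -4.6 kcal/mol, by 0.8 kcal/mol.

For the 38 pairs counted in this class, which 39 reactions make up, the same change of the kind of energy moves a barrier by 1.3 kcal/mol in the median and a pair's gap by 0.6 kcal/mol, sizes without sign; eight of ten gaps move by 0.8 kcal/mol or less; among the 33 pairs with a called gap in electronic energy the order is the same in the zero-point-corrected energy for 33, the other way round for none and too close to call for none; this pair is one of those counted.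

With a further pair of the class in view, the gap in electronic energy carries over to the zero-point-corrected energy as it is, within 0.8 kcal/mol in eight cases of ten; a barrier by itself moves by 1.3 kcal/mol in the median, at least twice as far as a gap (0.6 kcal/mol); none of these numbers says how accurate the harmonic treatment is.

For this pair the gap's move is 0.8 kcal/mol: within the 0.8 kcal/mol that covers eight cases of ten; and the order stands: the lower barrier is the bromo member's in electronic energy and in the zero-point-corrected energy.

How often such an estimate holds was counted on some computed cases of the class; for further cases it may hold less often.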